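What sits on or next to the reacting atoms of `[CH2:3]=[CH:7][CH:9]=[O:4].CO[CH:1]=[CH2:2]>>CO[C@H:1]1[O:4][CH:9]=[CH:7][CH2:3][CH2:2]1`? In `[CH2:2]=[CH:1]OC`, C1 carries the methoxy group and C2 is a bare methylene end. In `[CH2:3]=[CH:7][CH:9]=[O:4]`, C3 is a methylene end attached to C7, and O4 is the carbonyl oxygen on C9. The new bonds C3-C2 and O4-C1 form, and a ring of six atoms closes. C7-C9 rises to a double bond, while C3-C7, C9-O4 and C2-C1 each drop to a single bond.

The step drawn here, read from left to right, is a hetero-Diels-Alder reaction of a heterodiene with an alkene.

What would this step cost, and what would it return? The forecaster reasoned that two pi bonds must distort on the way to the saddle point. The barrier should sit below that of an unactivated all-carbon case. The forecaster argued that two pi bonds become two sigma bonds, one of them a strong carbon-oxygen bond. That should make the step clearly downhill, while the conjugation lost from the reactant should temper the gain.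

Before any number can mean anything, its terms have to be fixed. What follows is electronic energy at ωB97M-V/def2-TZVP on geometries from B3LYP-D3(BJ)/def2-SVP in the gas phase, with each barrier counted from the separated molecules, wherever nothing else is named.

How high, then, is the saddle point? The calculation gives an 18.0 kcal/mol barrier in electronic energy above the separated molecules at ωB97M-V/def2-TZVP//B3LYP-D3(BJ)/def2-SVP in the gas phase. The blind forecast of 20.0 kcal/mol for the barrier in electronic energy above the separated molecules at ωB97M-V/def2-TZVP//B3LYP-D3(BJ)/def2-SVP in the gas phase turned out 2.0 kcal/mol too high, which counts as a hit.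

But is bare electronic energy the quantity to ask for? Zero-point energy brings a 20.0 kcal/mol barrier in electronic energy with zero-point energy above the separated molecules at ωB97M-V/def2-TZVP//B3LYP-D3(BJ)/def2-SVP in the gas phase. Enthalpy comes to a 19.1 kcal/mol barrier in enthalpy above the separated molecules at ωB97M-V/def2-TZVP//B3LYP-D3(BJ)/def2-SVP in the gas phase. Free energy then gives a 32.5 kcal/mol barrier in free energy (harmonic, 1 atm) above the separated molecules at ωB97M-V/def2-TZVP//B3LYP-D3(BJ)/def2-SVP in the gas phase. Another treatment of the soft vibrations has a 32.7 kcal/mol barrier in free energy (low modes after Grimme, 1 atm) above the separated molecules at ωB97M-V/def2-TZVP//B3LYP-D3(BJ)/def2-SVP in the gas phase.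

One choice remains open. A standard state is the reference concentration or pressure at which a species' free energy is quoted, and for dissolved species it is a fixed molar concentration. The molar reference gives a 30.6 kcal/mol barrier in free energy (harmonic, 1 M) above the separated molecules at ωB97M-V/def2-TZVP//B3LYP-D3(BJ)/def2-SVP in the gas phase. With the Grimme treatment, the calculation has a 30.8 kcal/mol barrier in free energy (low modes after Grimme, 1 M) above the separated molecules at ωB97M-V/def2-TZVP//B3LYP-D3(BJ)/def2-SVP in the gas phase.

What of the method itself? Level after level on the same structures (the saddle point and the minima on both sides, from B3LYP-D3(BJ)/def2-SVP), the barrier in electronic energy above the separated molecules in the gas phase reads 10.7 kcal/mol at B3LYP-D3(BJ)/def2-SVP, 10.7 kcal/mol at B3LYP-D3(BJ)/6-31G(d), 17.1 kcal/mol at M06-2X/def2-TZVP, 16.9 kcal/mol at ωB97X-D/6-311+G(d,p) and 18.0 kcal/mol at ωB97M-V/def2-TZVP. Taken one at a time, from B3LYP-D3(BJ)/def2-SVP to B3LYP-D3(BJ)/6-31G(d)//B3LYP-D3(BJ)/def2-SVP the barrier, counted from the separated molecules, moves by 0.0 kcal/mol: the two values count as about the same; both barriers are in electronic energy in the gas phase. Next, with B3LYP-D3(BJ)/def2-SVP as the reference, M06-2X/def2-TZVP//B3LYP-D3(BJ)/def2-SVP gives a barrier, counted from the separated molecules, that is 6.4 kcal/mol higher, in electronic energy in the gas phase. Likewise, with B3LYP-D3(BJ)/def2-SVP as the reference, ωB97X-D/6-311+G(d,p)//B3LYP-D3(BJ)/def2-SVP gives a barrier, counted from the separated molecules, that is 6.2 kcal/mol higher, in electronic energy in the gas phase.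

And the surrounding medium? At B3LYP-D3(BJ)/def2-SVP, in electronic energy, a conductor-like polarizable continuum model of toluene in place of the gas phase moves the barrier, counted from the separated molecules, by 0.3 kcal/mol: the two values count as about the same; at B3LYP-D3(BJ)/def2-SVP, in electronic energy, the SMD (solvation model based on density) continuum model of toluene in place of the gas phase moves the barrier, counted from the separated molecules, by 0.2 kcal/mol: the two values count as about the same. At B3LYP-D3(BJ)/def2-SVP, in electronic energy, a conductor-like polarizable continuum model of acetonitrile in place of the gas phase moves the barrier, counted from the separated molecules, by 0.5 kcal/mol: the two values count as about the same; at B3LYP-D3(BJ)/def2-SVP, in electronic energy, the SMD (solvation model based on density) continuum model of acetonitrile in place of the gas phase moves the barrier, counted from the separated molecules, by 0.4 kcal/mol: the two values count as about the same.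

Where does the step lead? The path ends with a -33.2 kcal/mol reaction energy in electronic energy between the minima at the two ends of the path at ωB97M-V/def2-TZVP//B3LYP-D3(BJ)/def2-SVP in the gas phase. The same two minima also give a -31.1 kcal/mol reaction energy in electronic energy between the minima at the two ends of the path at B3LYP-D3(BJ)/def2-SVP in the gas phase. The step also has a -34.8 kcal/mol reaction energy in electronic energy between the separate, relaxed molecules of the two sides at ωB97M-V/def2-TZVP//B3LYP-D3(BJ)/def2-SVP in the gas phase. The blind forecast of -28.0 kcal/mol for the reaction energy in electronic energy between the separate, relaxed molecules of the two sides at ωB97M-V/def2-TZVP//B3LYP-D3(BJ)/def2-SVP in the gas phase turned out 6.8 kcal/mol too high.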